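Two molecules, and I read them as drawn. `C[Si](C)(C)[CH:7]=[N+:8]=[N-:3]` is the diazo partner. C7 carries the trimethylsilyl group and one hydrogen. C7 is bonded to N8, and N8 is bonded to the terminal N3. `c1coc([C:4]#[CH:6])n1` is the alkyne. C4 carries the oxazole ring, joined through the ring carbon that stands between nitrogen and oxygen. C6 carries one hydrogen.

Each molecule has two distinct ends, and I see two ways to join them. Both ways build a five-membered ring from C7, N8, N3 and the two alkyne carbons. I fix the names now. The substituted carbon at nitrogen path is `C[Si](C)(C)[CH:7]=[N+:8]=[N-:3].c1coc([C:4]#[CH:6])n1>>C[Si](C)(C)[C@@H:7]1[N:8]=[N:3][C:4](c2ncco2)=[CH:6]1`. There C7-C6 forms and N3-C4 forms. The oxazole ring ends up on a ring carbon bonded to N3. The substituted carbon at carbon path is `C[Si](C)(C)[CH:7]=[N+:8]=[N-:3].c1coc([C:4]#[CH:6])n1>>C[Si](C)(C)[C@@H:7]1[N:8]=[N:3][CH:6]=[C:4]1c1ncco1`. There C7-C4 forms and N3-C6 forms. The oxazole ring ends up on a ring carbon bonded to C7. In each product C7-N8 drops to a single bond, and C4-C6 drops from a triple to a double bond.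

What would one expect from the drawings alone? The forecaster reasoned that the diazo carbon C7 would be electron-rich. The forecaster thought that the oxazolyl ring would polarize the triple bond and give C6 the larger coefficient of the accepting orbital. It expected that C7 would bond to C6 and N3 to C4. The forecaster argued that the trimethylsilyl group and the oxazolyl ring would be forced toward each other if C7 met C4. The forecaster reasoned that these two effects would reinforce each other. The forecaster expected that the substituted carbon at nitrogen path would have the lower barrier, with a clear gap between the two.

What follows is electronic energy at ωB97M-V/def2-TZVP on geometries from B3LYP-D3(BJ)/def2-SVP in the gas phase, with each barrier counted from the separated molecules, wherever nothing else is named. On the two barriers, the blind forecast that the substituted carbon at nitrogen path would have the lower barrier does not hold: the barrier in electronic energy above the separated molecules at ωB97M-V/def2-TZVP//B3LYP-D3(BJ)/def2-SVP in the gas phase on the substituted carbon at carbon path, 13.2 kcal/mol, is lower than that on the substituted carbon at nitrogen path, 14.8 kcal/mol. Turning to the gap, the blind forecast of 2.5 kcal/mol for the gap by which the substituted carbon at nitrogen path would lie below the other, both barriers taken in electronic energy above the separated molecules at ωB97M-V/def2-TZVP//B3LYP-D3(BJ)/def2-SVP in the gas phase, came out 4.1 kcal/mol too large.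

I write the gap down plainly before going on. The barrier in electronic energy above the separated molecules at ωB97M-V/def2-TZVP//B3LYP-D3(BJ)/def2-SVP in the gas phase of the substituted carbon at nitrogen path lies 1.6 kcal/mol above that of the substituted carbon at carbon path. The substituted carbon at carbon path is favoured over the substituted carbon at nitrogen path, of the paths computed.

Now I look inside the two transition states. On each path the reacting atoms form a ring of five atoms. I fix my terms before reading any bond: the charges are IAO charges and the bond orders are of Wiberg's kind, in the IAO basis, at B3LYP-D3(BJ)/def2-SVP. The transition state is early in both paths. The two paths are about the same in the mean share of their change in bond order that the two forming bonds have made, the charge on C7 and the charge on N3, all at the transition state.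

The next question is the balance between the two forming bonds on each path. The synchronicity at the transition state of the substituted carbon at carbon path, 0.95, is larger than that at the transition state of the substituted carbon at nitrogen path, 0.67. I take the pair on the substituted carbon at nitrogen path by name. C7-C6 is further along than N3-C4 at the transition state of the substituted carbon at nitrogen path.

I move on to the two finished rings. The reaction energy in electronic energy between the separate, relaxed molecules of the two sides at ωB97M-V/def2-TZVP//B3LYP-D3(BJ)/def2-SVP in the gas phase on the substituted carbon at nitrogen path, -61.0 kcal/mol, is higher than that on the substituted carbon at carbon path, -62.7 kcal/mol.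

My last check goes back to the two barriers. The barrier in electronic energy above the separated molecules at B3LYP-D3(BJ)/def2-SVP in the gas phase on the substituted carbon at nitrogen path, 10.2 kcal/mol, is higher than that on the substituted carbon at carbon path, 9.1 kcal/mol.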